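`[H]/[N:5]=[CH:1]\C.C=[C:9]=[CH:3][CH2:7]N`

How high is the barrier of this step, and how far does the number differ from one level of theory to another?

Let us start with the bonds that have to be made and broken. Two bonds form, C1-C9 and N5-H7, and one breaks, C7-H7. In the same step, C1-N5 drops to a single bond, C9-C3 drops to a single bond, and C3-C7 rises to a double bond.

Now put those labels on the molecules. In `[H]/[N:5]=[CH:1]\C`, C1 carries a methyl group and is double-bonded to N5, which bears a hydrogen. In `C=[C:9]=[CH:3][CH2:7]N`, C9 is the middle carbon of the chain of two cumulated double bonds, C3 is its neighbour, and C7 carries the amino group and H7. The product `C=[C:9](/[CH:3]=[CH:7]/N)[CH:1](C)[NH2:5]` keeps the methylene end on C9, and its amino group on C7 now stands on a carbon-carbon double bond. At the saddle point, the reacting atoms C1, N5, H7, C7, C3 and C9 form a ring of six atoms.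

The saddle point and the minima on both sides were optimised at B3LYP-D3(BJ)/def2-SVP, and every other level here is a single point on those geometries. Two questions are open. How high is the barrier at that level? And what becomes of it at B3LYP/def2-SVP, M06-2X/def2-TZVP and ωB97M-V/def2-TZVP?

Barriers are counted from the separated molecules; unless something else is named they are given in electronic energy, in the gas phase, at B3LYP-D3(BJ)/def2-SVP.

Take the shifts ahead of the barriers themselves, beginning with the dispersion term, the one thing that separates B3LYP/def2-SVP from the geometry's own level: at B3LYP-D3(BJ)/def2-SVP, in electronic energy, the D3(BJ) dispersion term lowers the barrier, counted from the separated molecules, by 6.2 kcal/mol. Two levels remain. Next, going from B3LYP-D3(BJ)/def2-SVP to M06-2X/def2-TZVP//B3LYP-D3(BJ)/def2-SVP, in electronic energy in the gas phase, raises the barrier, counted from the separated molecules, by 8.6 kcal/mol. Then, going from B3LYP-D3(BJ)/def2-SVP to ωB97M-V/def2-TZVP//B3LYP-D3(BJ)/def2-SVP, in electronic energy in the gas phase, raises the barrier, counted from the separated molecules, by 9.9 kcal/mol.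

Now the barriers themselves, with the geometry's own level at the head of the list. For this one saddle point, on the geometries optimised at B3LYP-D3(BJ)/def2-SVP, the saddle point's and those of the minima on both sides, the barrier in electronic energy above the separated molecules in the gas phase comes to 25.3 kcal/mol at B3LYP-D3(BJ)/def2-SVP, 31.5 kcal/mol at B3LYP/def2-SVP, 33.9 kcal/mol at M06-2X/def2-TZVP and 35.2 kcal/mol at ωB97M-V/def2-TZVP.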